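Two bonds have to be made in `C[C:4](C)=[S+:8][O-:1].C[C:6]#[C:3]C1OCCO1>>C[C:4]1(C)[S:8][O:1][C:3](C2OCCO2)=[C:6]1C`: C4-C6 and O1-C3.

The step drawn here, read from left to right, is a 1,3-dipolar cycloaddition of a sulfine (a thiocarbonyl oxide) to an alkyne.

The sulfine `C[C:4](C)=[S+:8][O-:1]` has C4 doubly bonded to S8 and S8 singly bonded to O1, with a formal positive charge on S8 and a formal negative charge on O1. C4 carries two methyl groups. The alkyne `C[C:6]#[C:3]C1OCCO1` has a triple bond joining C6 and C3; C6 carries a methyl group, and C3 carries a dioxolane ring, attached through the ring carbon between the two ring oxygen atoms. The product `C[C:6]1=[C:3](C2OCCO2)[O:1][S:8][C:4]1(C)C` is a neutral five-membered ring of three carbon atoms, one oxygen atom and one sulfur atom. The new bond C4-C6 joins the carbon with the two methyl groups to the alkyne carbon with the methyl group, and the new bond O1-C3 joins the sulfine oxygen to the carbon bearing the dioxolane ring. C4-S8 drops to a single bond, and C6-C3 drops to a double bond. No bond of the reactants is gone on the product side. C4 has four single bonds in the product, to its two methyl groups, S8 and C6. C3 bears O1 and the dioxolane ring at the ring double bond.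

The geometries come from B3LYP-D3(BJ)/def2-SVP and stay the same at both levels; all energies are electronic energies in the gas phase; reaction energies are differences between the separate, relaxed molecules of the two sides. The reaction energy of this step is -48.9 kcal/mol at B3LYP/def2-SVP, -58.4 kcal/mol at B3LYP-D3(BJ)/def2-SVP; the shift is -9.5 kcal/mol. Among the 679 steps counted for this class, shifts run from -10.6 kcal/mol to -6.5 kcal/mol in eight cases of ten, with a median of -8.7 kcal/mol; this step is among those counted and lies inside that span. With a further step of this class in hand, the reaction energy at B3LYP-D3(BJ)/def2-SVP is estimated as the one at B3LYP/def2-SVP less 8.7 kcal/mol, give or take 2.2 kcal/mol (how far that span reaches from its median); that margin is on the change of level alone. Worked on this step, -48.9 kcal/mol less 8.7 kcal/mol makes -57.6 kcal/mol, where B3LYP-D3(BJ)/def2-SVP gives -58.4 kcal/mol; the difference, 0.8 kcal/mol, is inside the margin. A basis as small as def2-SVP describes oxidised sulfur poorly. B3LYP-D3(BJ)/def2-SVP puts this step's reaction energy too low: on the same geometries ωB97M-V/def2-TZVP gives -47.3 kcal/mol.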